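The first partner, `C1CC1[N+:6](=[CH2:8])[O-:3]`, carries a cyclopropyl ring on the positively charged nitrogen N6. That nitrogen is drawn with a double bond to the unsubstituted methylene carbon C8 and a single bond to the negatively charged oxygen O3. The second partner, `C[C:1]#[C:4]Br`, is an alkyne whose triple bond joins C1, which bears a methyl group, to C4, which bears bromine. The product `C[C:1]1=[C:4](Br)[CH2:8][N:6](C2CC2)[O:3]1` is a ring of five atoms in which O3 is attached to the methyl-bearing carbon and C8 to the bromine-bearing carbon. Two bonds form: C8-C4 closes between the methylene carbon and the brominated alkyne carbon, and O3-C1 closes between the oxygen and the methylated alkyne carbon. In the drawn structures C8-N6 drops to a single bond, and the triple bond of the alkyne becomes the double bond of the product ring. The cyclopropyl ring, the methyl group and the bromine atom stay where they are. At the transition state the reacting atoms form a ring of five atoms.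

Three questions are open. Does the ring close in a single passage over one summit, or is there a halt on the way? Where on the path does the transition state lie? How high is the barrier?

Two conventions are needed for the walk along the path. For the bonds, by bond order is meant the Wiberg bond order in the IAO basis. For the energies, what follows is electronic energy at B3LYP-D3(BJ)/def2-SVP in the gas phase wherever nothing else is named, with each barrier counted from the complex of the two partners.

At the reactant end the things to look at are the two gaps that have to close, one at each end of the alkyne. In the calculation, at 1% of the stretch of the path in which the bonds change the electronic energy at B3LYP-D3(BJ)/def2-SVP in the gas phase is 8.1 kcal/mol above the complex of the two partners, with C8-C4 at 2.69 Å (bond order 0.06), O3-C1 at 2.54 Å (0.05).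

The next matter is the position of the summit. On the computed path, the transition state comes at 37% of the stretch of the path in which the bonds change. Moreover, judged by how far the bond changes have come, the transition state is early.

Beyond the summit the same two contacts are inspected again, carbon to carbon and oxygen to carbon, each with its length and its bond order. There, at 49% of the stretch of the path in which the bonds change the electronic energy at B3LYP-D3(BJ)/def2-SVP in the gas phase is 13.4 kcal/mol above the complex of the two partners, with C8-C4 at 1.97 Å (bond order 0.56), O3-C1 at 2.13 Å (0.38).

Each new bond also has a midpoint of its own change. For the carbon-carbon contact, C8-C4 reaches half of its change at 46% of the stretch of the path in which the bonds change. For the oxygen-carbon contact, O3-C1 reaches half of its change at 62% of that stretch.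

As to the question of a halt on the way, the path runs in one stage.

What remains is the height of the summit. The optimised saddle point corresponds to a barrier of 15.9 kcal/mol in electronic energy above the complex of the two partners at B3LYP-D3(BJ)/def2-SVP in the gas phase. A single-point energy on the same geometries yields a barrier of 18.8 kcal/mol in electronic energy above the complex of the two partners at ωB97M-V/def2-TZVP//B3LYP-D3(BJ)/def2-SVP in the gas phase.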